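`CS/[CH:7]=[CH:4]/[CH:3]=[CH2:9].CN(C)C(=O)[CH:6]=[CH2:8]`

Both members start from the same diene, `[CH2:9]=[CH:3]/[CH:4]=[CH:7]/SC`. Its end atom C7 carries a methylthio group, and its other end, C9, is a bare methylene. The partner is an alkene whose end C8 is a bare methylene and whose other carbon, C6, bears a carbonyl group. In `[CH2:8]=[CH:6]C(=O)N(C)C` that carbonyl carries a dimethylamino group, and in `[CH2:8]=[CH:6]C(=O)OC` a methoxy group. Two bonds form, C9-C6 and C7-C8, and C3-C4 rises to a double bond, while C9-C3, C4-C7 and C6-C8 drop to single bonds. The one change thus sits on the group on C6, an atom that gains a bond.

What should the swap do? The forecaster reasoned that the nitrogen of the dimethylamide would donate into the carbonyl group more strongly than the ether oxygen of the ester. It reasoned that the amide carbonyl would then pass less withdrawal on to the alkene, and that the frontier orbital gap with the diene would widen. It expected the two methyl groups on nitrogen to twist the amide somewhat out of conjugation with the alkene. The methoxycarbonyl member should therefore have the lower barrier, by a gap clear of the noise.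

Energies are given in electronic energy at ωB97M-V/def2-TZVP//B3LYP-D3(BJ)/def2-SVP in the gas phase, unless something else is named, and a barrier is counted from the separated molecules. On the order of the two barriers, the blind forecast that the methoxycarbonyl member would have the lower barrier does not hold: the barrier in electronic energy above the separated molecules at ωB97M-V/def2-TZVP//B3LYP-D3(BJ)/def2-SVP in the gas phase for the methoxycarbonyl member, 17.0 kcal/mol, is higher than that for the dimethylcarbamoyl member, 15.7 kcal/mol. The blind forecast of 2.0 kcal/mol for the gap by which the methoxycarbonyl member would lie below the other, both barriers taken in electronic energy above the separated molecules at ωB97M-V/def2-TZVP//B3LYP-D3(BJ)/def2-SVP in the gas phase, came out 3.3 kcal/mol too large. With the swap made on C6, the barrier in electronic energy above the separated molecules at ωB97M-V/def2-TZVP//B3LYP-D3(BJ)/def2-SVP in the gas phase of the methoxycarbonyl member lies 1.3 kcal/mol above that of the dimethylcarbamoyl member.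

What happens at the transition state? In each member the reacting atoms form a ring of six atoms, exo and with the carbonyl group on C6 s-cis to the reacting C6-C8 double bond. The group that varies stands on C6. The next bond to ask about is C9-C6, with C7-C8 as its partner. Starting from the dimethylcarbamoyl member, C7-C8 at the transition state of the dimethylcarbamoyl member, 2.12 Å, is shorter than C9-C6, 2.32 Å. Turning to the methoxycarbonyl member, C9-C6 at the transition state of the methoxycarbonyl member, 2.32 Å, is longer than C7-C8, 2.14 Å.

How far have the bonds come? Here by bond order is meant the Wiberg bond order in the IAO basis, at B3LYP-D3(BJ)/def2-SVP. The transition state is early in both members. Across the pair, the two members are about the same in the C9-C6 distance, the C7-C8 distance, the mean share of their change in bond order that the two forming bonds have made and the synchronicity, all at the transition state.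

Where does the step end? The reaction energy in electronic energy between the separate, relaxed molecules of the two sides at ωB97M-V/def2-TZVP//B3LYP-D3(BJ)/def2-SVP in the gas phase for the dimethylcarbamoyl member, -46.7 kcal/mol, and that for the methoxycarbonyl member, -46.1 kcal/mol, are about the same.

And the barriers at the level of the geometries? The barrier in electronic energy above the separated molecules at B3LYP-D3(BJ)/def2-SVP in the gas phase for the methoxycarbonyl member, 10.8 kcal/mol, is higher than that for the dimethylcarbamoyl member, 9.5 kcal/mol.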